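`CC(C)(C)[S@:9](=[O:2])[S:7][CH2:1]c1cc(F)cc(F)c1>>CC(C)(C)[S:9][OH:2].Fc1cc(F)cc([CH:1]=[S:7])c1`

`CC[CH2:1][S:7][S@:9](C(C)(C)C)=[O:2]>>CC[CH:1]=[S:7].CC(C)(C)[S:9][OH:2]`

Each of the two reactions drawn here, read from left to right, is a syn elimination of a thiosulfinate over five centres, giving a thiocarbonyl compound and a sulfenic acid.

One thing separates the two structures: the group on C1. In the 3,5-difluorophenyl member, C1 carries a phenyl ring with two fluorine atoms, each meta to the ring carbon joined to C1. In the ethyl member, C1 carries an ethyl group, and the chain on S7 is a propyl chain of three carbons. The rest of the two reactants is shared. C1 is a methylene carbon that bears H1 and is joined to S7. S7 is bonded to S9, and S9 holds a tert-butyl group and a double bond to O2.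

Both reactions move H1 from C1 to O2: H1-O2 forms, H1-C1 breaks, and S7-S9 breaks in the same step. As drawn, C1-S7 rises to a double bond and S9-O2 drops to a single bond. The reacting atoms H1, C1, S7, S9 and O2 form a ring of five atoms at the transition state. The varied group sits directly on C1, one of these five atoms, and takes no bond change itself.

Each reaction gives the sulfenic acid with the tert-butyl group on S9 and the former H1 on O2. The other product is a thiocarbonyl compound with C1 doubly bonded to S7, and C1 still bears the 3,5-difluorophenyl group in the 3,5-difluorophenyl member and the ethyl group in the ethyl member.

Each structure is the one optimised at B3LYP-D3(BJ)/def2-SVP, whatever the level of its energy; a barrier means, for both members, the height above the reactant at its lowest located minimum; every barrier below is an electronic energy in the gas phase; no lower barrier is named where the two lie within 1.0 kcal/mol.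

The 3,5-difluorophenyl member comes to a barrier of 21.8 kcal/mol at M06-2X/def2-TZVP, the ethyl member to one of 25.9 kcal/mol; the gap is 4.1 kcal/mol, and the lower barrier is the 3,5-difluorophenyl member's.

At ωB97M-V/def2-TZVP, the 3,5-difluorophenyl member has a barrier of 23.9 kcal/mol and the ethyl member one of 27.7 kcal/mol: the 3,5-difluorophenyl member has the lower barrier, by 3.8 kcal/mol.

The change from M06-2X/def2-TZVP to ωB97M-V/def2-TZVP moves the 3,5-difluorophenyl member's barrier by +2.1 kcal/mol and the ethyl member's by +1.8 kcal/mol: the gap (the ethyl member's barrier less the 3,5-difluorophenyl member's) goes from +4.1 kcal/mol to +3.8 kcal/mol and so moves by 0.3 kcal/mol.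

With 79 pairs of 61 reactions of this class counted, a single barrier moves by a median of 2.1 kcal/mol, the gap of a pair by a median of 0.1 kcal/mol, signs left aside; eight of ten gaps stay within 0.3 kcal/mol; among the 45 pairs with a called gap at M06-2X/def2-TZVP the order is the same at ωB97M-V/def2-TZVP for 43, the other way round for none and too close to call for 2; the count takes in this pair too.

When a further pair of the class is taken up, the gap at M06-2X/def2-TZVP stands for the gap at ωB97M-V/def2-TZVP, give or take 0.3 kcal/mol in eight cases of ten; a barrier by itself moves by 2.1 kcal/mol in the median, at least twice as far as a gap (0.1 kcal/mol); none of these numbers says how accurate either level is.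

This pair's own move of the gap, 0.3 kcal/mol, lies within the 0.3 kcal/mol that covers eight cases of ten; the order of the two holds, with the 3,5-difluorophenyl member the lower at M06-2X/def2-TZVP as at ωB97M-V/def2-TZVP.

How often such an estimate holds was counted on some computed cases of the class; for further cases it may hold less often.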